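Bonds to make and break, by label, in `CCOC[C@@:9]1([Cl:3])[N:8]=[N:4]1>>CCOC[C:9][Cl:3].[N:8]#[N:4]`: C9-N8 and C9-N4 break, and none forms. As drawn, from left to right, this step is a loss of dinitrogen from a diazirine to a carbene. The reactant is a three-membered ring of C9, N8 and N4, with N8 and N4 joined by a double bond as drawn. C9 is the ring's one carbon and is drawn with a stereo mark only because the labels tell its two equivalent nitrogens apart. Outside the ring, C9 bears two substituents: the chlorine Cl3 and an ethoxymethyl group, attached through its methylene carbon, whose oxygen links on to an ethyl group. The product side has two molecules. One is the carbene, where C9 has just two neighbours, Cl3 and that methylene carbon. The other is dinitrogen, made of N8 and N4 alone, drawn with a triple bond between them. Barriers are told in electronic energy, at B3LYP-D3(BJ)/def2-SVP; every structure stays as optimised in the gas phase; a solvent model changes the energy alone; a barrier is counted from the reactant at its lowest located minimum. This step's barrier stands at 33.5 kcal/mol in a conductor-like polarizable continuum model of acetonitrile and at 34.6 kcal/mol in the SMD (solvation model based on density) continuum model of acetonitrile, a shift of +1.1 kcal/mol with the change of model. Taking the 105 counted steps of the class together, the shift of the barrier has +0.6 kcal/mol as its median and +0.1 kcal/mol to +1.0 kcal/mol as the span of eight in ten; this step is one of the counted; it lies above that span. For a further step that belongs to this class, its barrier in the conductor-like model of acetonitrile plus 0.6 kcal/mol stands for the one in the SMD model of acetonitrile; the margin on that is 0.5 kcal/mol, the farthest that the span runs from its median; the margin is as wide as the shift scatters in the class and says nothing of a model's accuracy; at 0.5 kcal/mol the margin is over half of the median's 0.6 kcal/mol: the rule says which way the barrier shifts rather than how far. Carried out on this step, the rule gives 33.5 kcal/mol plus 0.6 kcal/mol, that is 34.1 kcal/mol, while the SMD model of acetonitrile gives 34.6 kcal/mol, and that leaves 0.5 kcal/mol, inside the margin; the barrier in the conductor-like model of acetonitrile, left as it is, lies 1.1 kcal/mol from the value computed in the SMD model of acetonitrile; a step past the span's end nearer the median may still be inside the margin, which goes by the longer side.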